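I begin with the bonds that have to be made in `N#Cc1cccc([C:5]#[N+:1][O-:4])c1.C1CC1[C:2]#[CH:7]>>N#Cc1cccc(-[c:5]2[n:1][o:4][c:2](C3CC3)[cH:7]2)c1`: C5-C7 forms and O4-C2 forms. Those are the two new bonds, and nothing on the drawing breaks outright. C5 carries the benzene ring with the cyano group. C2 carries the cyclopropyl group, and C7 keeps its hydrogen. On the left, C5-N1 and C7-C2 are drawn as triple bonds, and N1 already holds O4. On the right, the atoms C5, N1, O4, C2 and C7 stand in one new ring of five atoms.

As drawn, from left to right, this step is a 1,3-dipolar cycloaddition of a nitrile oxide to an alkyne.

I have two questions. How high is the saddle point between these two sides? And how far does that number differ from one level to the next? I fix the structures before anything else. The saddle point and the minima on both sides were optimised at B3LYP-D3(BJ)/def2-SVP. Every other level I take up is a single point on those geometries. Unless the sentence names something else, read every energy as electronic energy at B3LYP-D3(BJ)/def2-SVP in the gas phase and every barrier as measured from the separated molecules.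

I start at the geometry's own level. The calculation finds a 9.8 kcal/mol barrier in electronic energy above the separated molecules at B3LYP-D3(BJ)/def2-SVP in the gas phase. Beside it stands a reaction energy of -84.5 kcal/mol in electronic energy between the separate, relaxed molecules of the two sides at B3LYP-D3(BJ)/def2-SVP in the gas phase.

Now I change the functional and keep the basis set. This single point gives a 10.2 kcal/mol barrier in electronic energy above the separated molecules at PBE0-D3(BJ)/def2-SVP//B3LYP-D3(BJ)/def2-SVP in the gas phase. With it comes a reaction energy of -92.3 kcal/mol in electronic energy between the separate, relaxed molecules of the two sides at PBE0-D3(BJ)/def2-SVP//B3LYP-D3(BJ)/def2-SVP in the gas phase. Going from B3LYP-D3(BJ)/def2-SVP to PBE0-D3(BJ)/def2-SVP//B3LYP-D3(BJ)/def2-SVP, in electronic energy in the gas phase, moves the barrier, counted from the separated molecules, by 0.4 kcal/mol: the two values count as about the same.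

I keep that functional and change the basis set. What comes out? The computed values are an 11.8 kcal/mol barrier in electronic energy above the separated molecules at PBE0-D3(BJ)/def2-TZVP//B3LYP-D3(BJ)/def2-SVP in the gas phase and a reaction energy of -87.8 kcal/mol in electronic energy between the separate, relaxed molecules of the two sides at PBE0-D3(BJ)/def2-TZVP//B3LYP-D3(BJ)/def2-SVP in the gas phase. Going from B3LYP-D3(BJ)/def2-SVP to PBE0-D3(BJ)/def2-TZVP//B3LYP-D3(BJ)/def2-SVP, in electronic energy in the gas phase, raises the barrier, counted from the separated molecules, by 2.0 kcal/mol.

I hold this basis set from here on and change only the functional. The next single point yields a 15.9 kcal/mol barrier in electronic energy above the separated molecules at ωB97X-D/def2-TZVP//B3LYP-D3(BJ)/def2-SVP in the gas phase. Next to that I note a reaction energy of -84.7 kcal/mol in electronic energy between the separate, relaxed molecules of the two sides at ωB97X-D/def2-TZVP//B3LYP-D3(BJ)/def2-SVP in the gas phase. Going from B3LYP-D3(BJ)/def2-SVP to ωB97X-D/def2-TZVP//B3LYP-D3(BJ)/def2-SVP, in electronic energy in the gas phase, raises the barrier, counted from the separated molecules, by 6.1 kcal/mol.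

One more functional of that family. Here I get a 14.2 kcal/mol barrier in electronic energy above the separated molecules at ωB97M-V/def2-TZVP//B3LYP-D3(BJ)/def2-SVP in the gas phase. The two sides are then separated by a reaction energy of -88.0 kcal/mol in electronic energy between the separate, relaxed molecules of the two sides at ωB97M-V/def2-TZVP//B3LYP-D3(BJ)/def2-SVP in the gas phase. Going from B3LYP-D3(BJ)/def2-SVP to ωB97M-V/def2-TZVP//B3LYP-D3(BJ)/def2-SVP, in electronic energy in the gas phase, raises the barrier, counted from the separated molecules, by 4.4 kcal/mol.

One level remains. What does it give for the same saddle point? It gives a 17.0 kcal/mol barrier in electronic energy above the separated molecules at M06-2X/def2-TZVP//B3LYP-D3(BJ)/def2-SVP in the gas phase. Its partner number is a reaction energy of -83.2 kcal/mol in electronic energy between the separate, relaxed molecules of the two sides at M06-2X/def2-TZVP//B3LYP-D3(BJ)/def2-SVP in the gas phase. Going from B3LYP-D3(BJ)/def2-SVP to M06-2X/def2-TZVP//B3LYP-D3(BJ)/def2-SVP, in electronic energy in the gas phase, raises the barrier, counted from the separated molecules, by 7.2 kcal/mol.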